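`O=c1o[cH:9][c:3](Cl)[cH:1][cH:5]1.[CH:8]#[CH:2]>>O=C1O[C@H:9]2[C:3](Cl)=[CH:1][C@@H:5]1[CH:8]=[CH:2]2`

`O=c1o[cH:9][c:3](Cl)[cH:1][cH:5]1.c1csc([C:2]#[CH:8])c1>>O=C1O[C@H:9]2[C:3](Cl)=[CH:1][C@@H:5]1[CH:8]=[C:2]2c1cccs1`

Read from left to right, both reactions drawn here are of one class: each is a Diels-Alder reaction of a 2-pyrone with an alkyne.

What stays the same: the diene in both is the chlorinated pyrone, a six-membered ring holding one oxygen and a lactone carbonyl, with chlorine on C3. Going round the ring from the ring oxygen: C9, C3, C1, C5, then the carbonyl carbon. So C9 is bonded to the ring oxygen and C5 to the carbonyl carbon, and C9, C1 and C5 each carry a hydrogen. The partner in both is an alkyne with the triple bond C8-C2, and C8 carries a hydrogen.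

In the hydrogen member, C2 carries a hydrogen as well, so the alkyne is acetylene. In the 2-thienyl member, a 2-thienyl group takes the place of that hydrogen: a thiophene ring joined through the carbon next to its sulfur. That is the one change, and it sits directly on C2, an atom that gains a bond.

The reacting bonds are the same in both members. Two bonds form, C5-C8 and C9-C2, and no bond breaks. In the pyrone ring, C5-C1 and C3-C9 drop to single bonds and C1-C3 rises to a double bond, while C8-C2 goes from triple to double. Each product is a bridged bicyclic lactone with C9 and C5 as bridgeheads. The bridges between them are the ring oxygen with the carbonyl carbon, C3 with C1, and C8 with C2.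

Every barrier below is an electronic energy in the gas phase; the two barriers have the same kind of zero: the separated molecules; no structure is optimised anew for either level: the geometries are those of B3LYP-D3(BJ)/def2-SVP; two barriers that lie 1.0 kcal/mol or less apart count as too close to call.

At M06-2X/def2-TZVP the barrier is 21.0 kcal/mol for the hydrogen member and 22.7 kcal/mol for the 2-thienyl member; the hydrogen member's is the lower by 1.7 kcal/mol.

At ωB97M-V/def2-TZVP, the hydrogen member has a barrier of 21.2 kcal/mol and the 2-thienyl member one of 22.2 kcal/mol, a gap of 1.0 kcal/mol: too close to call.

The barriers move by +0.2 kcal/mol for the hydrogen member and by -0.5 kcal/mol for the 2-thienyl member between M06-2X/def2-TZVP and ωB97M-V/def2-TZVP: the gap (the 2-thienyl member's barrier less the hydrogen member's) goes from +1.7 kcal/mol to +1.0 kcal/mol and so moves by 0.7 kcal/mol.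

Among 533 counted pairs that 315 reactions of the class form, a single barrier moves by a median of 0.5 kcal/mol, the gap of a pair by a median of 0.3 kcal/mol, signs left aside; eight of ten gaps stay within 0.6 kcal/mol; where the gap is called at M06-2X/def2-TZVP, in 319 pairs, the order holds at ωB97M-V/def2-TZVP in 273, turns in none and is too close to call in 46; the count takes in this pair too.

Should a further pair of this class come up, the gap at M06-2X/def2-TZVP stands for the gap at ωB97M-V/def2-TZVP, give or take 0.6 kcal/mol in eight cases of ten; the barriers themselves move somewhat further: 0.5 kcal/mol in the median against 0.3 kcal/mol, less than twice as far; these numbers are on the change of level alone, not on how true either level is.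

Worked on this pair: a move of 0.7 kcal/mol, beyond the allowance of 0.6 kcal/mol; the hydrogen member has the lower barrier at M06-2X/def2-TZVP; at ωB97M-V/def2-TZVP the two are too close to call.

How often such an estimate holds was counted on some computed cases of the class; for further cases it may hold less often.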